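Here is today's case, so look at the drawing with me: `C1C(=CC[C@H]([N:5]2CCCCC2)C1)c1c2c([nH]c1)ccc(c2)C#N.C([CH2:7][Br:2])=C>>C1CCCC[N+:5]1([C@H]1CC=C(CC1)c1c[nH]c2ccc(C#N)cc21)[CH2:7]C=C.[Br-:2]`. The forecaster saw only these structures. What came to mind at once? The forecaster reasoned that two neutral molecules would become a pair of separated charges. The drawing shows a displacement of halide from an alkyl halide by a tertiary amine.

What can you read off the drawing yourself? N5 is a neutral tertiary nitrogen inside a ring, and C7 carries the bromine next to a carbon-carbon double bond. N5-C7 forms and C7-Br2 breaks. In the product N5 bears a positive charge and the bromide stands alone.

How hard should that step be? The forecaster assumed that only the pair's own electrostatics and the large substrate's polarizability would steady the new charges. It judged the nitrogen fairly nucleophilic. It thought the substituents on nitrogen would get in the way of the approach to C7. The neighbouring double bond should lower the barrier, and the weak carbon-bromine bond should help too. Bringing two molecules together should add a further cost in free energy, and the forecaster included that cost in its barrier.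

And the transition state? The forecaster reasoned that the charges would have to separate before the top could be reached, so it expected C7-Br2 to be strongly stretched there. It reasoned that the substituents on nitrogen and the double bond beside C7 would keep N5-C7 long as well.

Now, how high is the step? Energies are gas-phase free energy (1 atm, 298 K, low modes treated after Grimme), measured from the separated molecules, except where stated. Behind energies and structures stands a neural network potential, OrbMol v2. The calculation assigns the step a barrier of 34.9 kcal/mol. The blind forecast of 25.0 kcal/mol for the barrier came out 9.9 kcal/mol too low. The path was traced from a single starting conformer.

What do the two changing bonds look like at the top? Bond orders (Wiberg) and charges are those of GFN2-xTB. You find N5-C7 with a bond order of 0.36 in the transition structure beside C7-Br2 with a bond order of 0.43.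

And the lengths? Take the bond to bromine: the allyl bromide shows C7-Br2 at 1.96 Å in the path's first minimum, and next to it you can set C7-Br2 at 2.57 Å at the saddle. The forecast of 2.50 Å for C7-Br2 proved 0.07 Å too short.

What about the nitrogen side? There you read N5-C7 at 1.52 Å at the path's end next to N5-C7 at 1.99 Å at the transition state. The guess of 2.10 Å for N5-C7 came out 0.11 Å too long. The potential mimics ωB97M-V/def2-TZVPD.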